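`COc1ccc([C:8]#[N+:4][N-:5]C)cc1.[CH2:7]=[O:3]`

How do I read this step between a nitrile imine and formaldehyde from its structures, and what does its reaction energy come to?

Start with the ring of atoms in which the bonds change: C8, N4, N5, C7 and O3, five atoms in all, in the reaction `COc1ccc([C:8]#[N+:4][N-:5]C)cc1.[CH2:7]=[O:3]>>COc1ccc([C:8]2=[N:4][N:5](C)[CH2:7][O:3]2)cc1`. The step drawn here, read from left to right, is a 1,3-dipolar cycloaddition of a nitrile imine to a carbonyl group.

Two molecules stand on the left. One is `C[N-:5][N+:4]#[C:8]c1ccc(OC)cc1`, the nitrile imine, a chain of three atoms drawn with a triple bond C8-N4, a positive formal charge on N4 and a negative formal charge on N5. The other is `[CH2:7]=[O:3]`, formaldehyde, with its double bond O3-C7. One molecule stands on the right, `COc1ccc([C:8]2=[N:4][N:5](C)[CH2:7][O:3]2)cc1`, and it is drawn with no formal charges. Two bonds form: C8-O3 ties the carbon end of the chain to the carbonyl oxygen, and N5-C7 ties the nitrogen end to the carbonyl carbon. O3-C7 drops to a single bond. C8-N4, drawn triple on the left, is drawn double on the right. No atom leaves either molecule. At the carbon end, C8 carries a phenyl ring with a methoxy group para to it. At the nitrogen end, N5 carries a methyl group, and the carbonyl carbon C7 carries two hydrogens.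

Each reaction energy is the difference between the separate, relaxed molecules of the two sides: what the product side has, less what the reactant side has; the geometries, the harmonic frequencies and the energies all come from one level, B3LYP-D3(BJ)/def2-SVP in the gas phase; the class is one in which two molecules become one; 298.15 K, every species an ideal gas at 1 atm. The correction of this step is +19.1 kcal/mol: its reaction energy is -59.0 kcal/mol in electronic energy and -39.9 kcal/mol in free energy. Two molecules end as one, so free motion has turned into vibration: the entropy term alone comes to +15.0 kcal/mol; the remaining +4.1 kcal/mol of the correction comes from zero-point energy and thermal enthalpy. Class aside, over 22,021 computed steps in which two molecules become one, none larger than 28 non-hydrogen atoms, the median of the corrections is +18.1 kcal/mol and four in five fall between +16.1 kcal/mol and +19.7 kcal/mol; where no class is known, add 18.1 kcal/mol to the electronic reaction energy and keep a margin of 2.0 kcal/mol. The margin is too narrow for some kinds of joining, though, whose correction is only about 15 kcal/mol. For the 67 steps counted in this class alone the correction has a median of +19.0 kcal/mol and spans +17.7 kcal/mol to +20.1 kcal/mol in four cases of five; this step's own correction lies inside that range. To estimate the reaction energy in free energy of a further step of this class, add 19.0 kcal/mol to its electronic reaction energy and allow 1.3 kcal/mol (how far that range reaches from its median); a margin here is on the correction alone, not on the reaction energy's own accuracy. For this step the count of molecules alone leads to -40.9 kcal/mol, the calculation to -39.9 kcal/mol: a gap of 1.0 kcal/mol, inside the count's margin of 2.0 kcal/mol. By the class's rule the estimate is -59.0 kcal/mol plus 19.0 kcal/mol, or -40.0 kcal/mol: a gap of 0.1 kcal/mol to the computed -39.9 kcal/mol, inside that rule's margin of 1.3 kcal/mol; on this step the class's rule is the closer of the two.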